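`[CH2:8]=[N+:4]=[N-:2].CN(C)C(=O)C[C:5]#[CH:7]>>CN(C)C(=O)C[C:5]1=[CH:7][CH2:8][N:4]=[N:2]1`

`C[CH:8]=[N+:4]=[N-:2].CN(C)C(=O)C[C:5]#[CH:7]>>CN(C)C(=O)C[C:5]1=[CH:7][C@@H:8](C)[N:4]=[N:2]1`

Taken from left to right as drawn, each of the two reactions is a 1,3-dipolar cycloaddition of a diazo compound to an alkyne.

Both reactions use the same alkyne partner: a terminal triple bond between C5 and C7, with C7 carrying one hydrogen and C5 carrying a methylene that leads on to a dimethylamide group. The other partner in both is a diazo compound, a chain C8, N4, N2 with a positive charge drawn on N4 and a negative one on N2. That is the left-hand side of the hydrogen member and of the methyl member alike. The right-hand side is one molecule in each case, holding a ring of five atoms: C5, C7, C8, N4 and N2. Two new bonds close that ring: C8-C7 forms and N2-C5 forms. C8-N4 drops to a single bond, and C7-C5 is a double bond on the right-hand side where the left-hand side has a triple bond. The two formal charges are gone, and no two atoms joined on the left are parted on the right. The one changed group sits on C8, an atom whose bonds change. The hydrogen member has a hydrogen there, beside a second hydrogen; the methyl member has a methyl group there, beside one hydrogen, on both sides of the reaction.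

Only the kind of energy changes; level and medium stay B3LYP-D3(BJ)/def2-SVP and the gas phase; reaction energies are ranked with their signs, the more negative being the lower, and not ranked at 1.0 kcal/mol or less apart; both reaction energies are defined alike: the difference between the separate, relaxed molecules of the two sides, with the left-hand side subtracted; structures are not part of the comparison: reactants and products are those of B3LYP-D3(BJ)/def2-SVP, and so are the harmonic frequencies; the zero-point-corrected energy of a molecule is its electronic energy together with what its harmonic vibrations hold at absolute zero.

Taken in electronic energy, the reaction energy is -57.5 kcal/mol in the hydrogen member's case and -58.7 kcal/mol in the methyl member's; the difference comes to 1.2 kcal/mol, and the lower value belongs to the methyl member.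

The hydrogen member has a reaction energy of -51.8 kcal/mol in the zero-point-corrected energy, the methyl member one of -53.3 kcal/mol; the two differ by 1.5 kcal/mol, with the methyl member the lower.

Subtracting the hydrogen member's reaction energy from the methyl member's gives the energy of a formal exchange: the methyl member's reaction forwards, the hydrogen member's backwards.

On going from electronic energy to the zero-point-corrected energy the reaction energy of the hydrogen member shifts by +5.7 kcal/mol, the one of the methyl member by +5.4 kcal/mol; that takes the difference from -1.2 kcal/mol to -1.5 kcal/mol: a change of 0.3 kcal/mol.

For this class the count runs over 566 pairs, which draw on 491 reactions: a pair's difference changes by a median of 0.2 kcal/mol, against 4.8 kcal/mol for a reaction energy alone, both as sizes; in eight pairs out of ten the change is 0.5 kcal/mol or less; ranking is possible in electronic energy for 448 pairs: in the zero-point-corrected energy the ranking comes out the same in 440, opposite in none, too close to call in 8; this pair was itself counted for the class.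

Looking ahead to the next pair of this class, take the difference in the zero-point-corrected energy to be its value in electronic energy: within 0.5 kcal/mol of that value eight times out of ten; of the 448 ranked pairs the ranking survives in 440; single reaction energies are shifted at least twice as much, 4.8 kcal/mol against 0.2 kcal/mol in the median; the accuracy of the harmonic treatment is not what these counts test.

For this pair the rule is off by 0.3 kcal/mol, a miss within the 0.5 kcal/mol that covers eight pairs in ten; the methyl member stays the lower member, in electronic energy and in the zero-point-corrected energy.

How often such an estimate holds was counted on some computed cases of the class; for further cases it may hold less often.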